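The bonds to be made and broken are read from the labels of the reaction `C/[N+:1]([CH2-:2])=[CH:3]\C#N.N#C[C:6]#[CH:7]>>C[N:1]1[CH2:2][CH:7]=[C:6](C#N)[C@H:3]1C#N`. The step drawn here, read from left to right, is a 1,3-dipolar cycloaddition of an azomethine ylide to an alkyne. Two bonds form, C3-C6 and C2-C7, and each joins carbon to carbon. No bond breaks outright. C6-C7, a triple bond in the alkyne, is a double bond in the product. The ylide is a three-atom unit with N1 at its centre. N1 carries a methyl group and a formal positive charge, and it is joined to both ends: by a single bond to C2, a methylene end with a formal negative charge, and by a double bond to C3, which bears one hydrogen and a cyano group. Of the two ends, C3 is the substituted one and C2 the unsubstituted one. In the alkyne, C6 bears a cyano group and the terminal carbon C7 bears one hydrogen. Each end of the ylide meets one alkyne carbon, and the pairing as drawn puts the substituted ylide end on the substituted alkyne carbon, C3 on C6, and the methylene end on the terminal carbon, C2 on C7. The product is a five-membered ring of N1, C2, C7, C6 and C3 with one ring double bond, C6-C7. N1 is a neutral amine nitrogen that keeps its methyl group, and the formal charges of the ylide are gone. C3 is a saturated stereocentre drawn with one configuration, and its cyano group stands next to the cyano group on C6. Barriers from the complex of the two partners, in electronic energy, in the gas phase, on geometries optimised at B3LYP-D3(BJ)/def2-SVP. Counted from the separated molecules this step's barrier at B3LYP-D3(BJ)/def2-SVP is negative, -3.2 kcal/mol: the two first bind to a complex 4.5 kcal/mol below them, and the saddle point still lies below where they started; so the barriers here count from that complex. The depth of the complex is no sharp number here: in a double-zeta basis close partners borrow each other's basis functions, and that lowers both the complex and the transition state by a few kcal/mol against the separated molecules. This step's barrier reads 1.3 kcal/mol at B3LYP-D3(BJ)/def2-SVP and 2.8 kcal/mol at ωB97M-V/def2-TZVP, a move by +1.5 kcal/mol. Eight of ten of the 137 steps of its class computed alike show a move between 0.0 kcal/mol and +1.7 kcal/mol, with a median of +1.1 kcal/mol: this step lies inside that span. The barrier at B3LYP-D3(BJ)/def2-SVP with the class's median added came within 1.1 kcal/mol of the barrier at ωB97M-V/def2-TZVP in eight of ten or more of these steps: allow for as much on a next step of the class. On this step itself 1.3 kcal/mol with the median added gives 2.4 kcal/mol, 0.4 kcal/mol from the 2.8 kcal/mol at ωB97M-V/def2-TZVP: within that allowance; without the median added the miss is 1.5 kcal/mol; this step is one of the 137 steps counted.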